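`COC(=O)[C:2](S(C)(=O)=O)=[N+:4]=[N-:7].CO[C:1]#[CH:3]`

Let us start with what sits where. C2, the diazo carbon, bears a methyl ester group and a methylsulfonyl group, and N4 stands next to it, with N7 at the end of the chain. On the alkyne, C1 bears a methoxy group and C3 bears a lone hydrogen. We write the step out in full: `COC(=O)[C:2](S(C)(=O)=O)=[N+:4]=[N-:7].CO[C:1]#[CH:3]>>COC(=O)[C@:2]1(S(C)(=O)=O)[N:4]=[N:7][CH:3]=[C:1]1OC`. As drawn, from left to right, this step is a 1,3-dipolar cycloaddition of a diazo compound to an alkyne. Reading the drawing, C2-C1 and N7-C3 form, C2-N4 drops to a single bond, and the triple bond C1-C3 drops to a double bond. The product ring has five members, and C2 stays attached to both of its groups as a ring carbon.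

What can we say from the structures alone? The forecaster reasoned that the ester and the sulfonyl group on C2 should lower the dipole's empty orbital. It reasoned that the methoxy group on C1 should raise the filled orbital of the alkyne. The forecaster thought the gap between those orbitals small, so that the barrier should sit beneath that of an unactivated diazo ester with a plain alkyne. The forecaster expected some cost from bending the two linear units. For the overall energy, the forecaster reasoned that two new single bonds in place of two pi bonds should release energy, and that losing the diazo unit should add to the release. It expected the quaternary centre at C2 to give some of that back.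

Now we need numbers on the board. For everything that comes, energies are given in electronic energy at ωB97M-V/def2-TZVP//B3LYP-D3(BJ)/def2-SVP in the gas phase, unless something else is named, and a barrier is counted from the separated molecules. The calculation gives a barrier in electronic energy above the separated molecules at ωB97M-V/def2-TZVP//B3LYP-D3(BJ)/def2-SVP in the gas phase that comes to 20.2 kcal/mol. The blind forecast of 14.0 kcal/mol for the barrier in electronic energy above the separated molecules at ωB97M-V/def2-TZVP//B3LYP-D3(BJ)/def2-SVP in the gas phase came out 6.2 kcal/mol too low.

From where do we count, though? Counted from the complex of the two partners the barrier in electronic energy at B3LYP-D3(BJ)/def2-SVP in the gas phase is 9.5 kcal/mol higher than counted from the separated molecules. Keep basis-set superposition in mind: with a double-zeta basis, partners that sit close use each other's basis functions, so the complex and the saddle point both come out a few kcal/mol too low relative to the separated molecules. Now we go back to where we began. Counted the other way, the saddle point shows a barrier in electronic energy above the complex of the two partners at ωB97M-V/def2-TZVP//B3LYP-D3(BJ)/def2-SVP in the gas phase that comes to 27.1 kcal/mol.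

What does the level do to the same saddle point? Keeping the structures of the saddle point and of the minima on both sides as B3LYP-D3(BJ)/def2-SVP gave them, the barrier in electronic energy above the separated molecules in the gas phase is 14.4 kcal/mol at B3LYP-D3(BJ)/def2-SVP, 21.6 kcal/mol at B3LYP/6-31G(d), 17.6 kcal/mol at M06-2X/6-31G(d), 22.7 kcal/mol at M06-2X/def2-TZVP and 20.2 kcal/mol at ωB97M-V/def2-TZVP. One at a time, set against B3LYP-D3(BJ)/def2-SVP, B3LYP/6-31G(d)//B3LYP-D3(BJ)/def2-SVP raises the barrier, counted from the separated molecules, by 7.2 kcal/mol, both in electronic energy in the gas phase. Next on the board, set against B3LYP-D3(BJ)/def2-SVP, M06-2X/6-31G(d)//B3LYP-D3(BJ)/def2-SVP raises the barrier, counted from the separated molecules, by 3.1 kcal/mol, both in electronic energy in the gas phase. Finally, set against B3LYP-D3(BJ)/def2-SVP, M06-2X/def2-TZVP//B3LYP-D3(BJ)/def2-SVP raises the barrier, counted from the separated molecules, by 8.3 kcal/mol, both in electronic energy in the gas phase.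

Where does the step lead? The step has a -56.5 kcal/mol reaction energy in electronic energy between the separate, relaxed molecules of the two sides at ωB97M-V/def2-TZVP//B3LYP-D3(BJ)/def2-SVP in the gas phase. The blind forecast of -42.0 kcal/mol for the reaction energy in electronic energy between the separate, relaxed molecules of the two sides at ωB97M-V/def2-TZVP//B3LYP-D3(BJ)/def2-SVP in the gas phase came out 14.5 kcal/mol too high. The path has a -46.0 kcal/mol reaction energy in electronic energy between the minima at the two ends of the path at ωB97M-V/def2-TZVP//B3LYP-D3(BJ)/def2-SVP in the gas phase. The path also has a -45.4 kcal/mol reaction energy in electronic energy between the minima at the two ends of the path at B3LYP-D3(BJ)/def2-SVP in the gas phase.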